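Notes to self on the bonds in `C[c:8]1[n:4][n:1](-c2cccc(Br)c2)[c:6](=O)[o:2]1>>C[C:8]#[N+:4][N-:1]c1cccc(Br)c1.O=[C:6]=[O:2]`: C8-O2 and N1-C6 are the two that have to break, and no bond forms between atoms that were apart on the left.

The step drawn here, read from left to right, is a loss of carbon dioxide from a 1,3,4-oxadiazol-2(3H)-one to a nitrile imine.

The left side is one molecule, `C[c:8]1[n:4][n:1](-c2cccc(Br)c2)[c:6](=O)[o:2]1`, with no formal charges: a five-membered ring of C8, N4, N1, C6 and O2, drawn with a double bond between C8 and N4. Going round the ring: C8 is bonded to N4 and O2 and carries a methyl group. N4 has no substituent and links C8 to N1. N1 carries the aryl group, a phenyl ring with a bromine meta to the point of attachment, and links N4 to C6. C6 is the carbonyl carbon, bonded to N1, O2 and the unlabelled carbonyl oxygen. O2 is the ring oxygen, between C6 and C8.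

The two breaks cut the ring in two places. C8-O2 is one of the ring oxygen's two bonds; N1-C6 is one of the carbonyl carbon's ring bonds. Between the cuts lies C6 with its two oxygens, which is the fragment `O=C=O`. The other fragment, `C[C:8]#[N+:4][N-:1]c1cccc(Br)c1`, is the open chain of C8, N4 and N1. One molecule stands on the left, two on the right, and the five-membered ring is gone.

What is new: C6-O2 rises to a double bond, and C6 now bears a double bond to each oxygen. In the chain, C8-N4 is drawn as a triple bond, N4 bears a formal positive charge and N1 a formal negative charge. N4-N1 is drawn as a single bond on both sides. C8 still carries the methyl group and N1 the aryl group; neither group has a bond among those that change.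

B3LYP-D3(BJ)/def2-SVP for energies, geometries and harmonic frequencies alike, an ideal gas at 298.15 K and 1 atm; in this class one molecule passes through the saddle point, and barriers count from the reactant at its lowest located minimum. From electronic to Gibbs free energy a barrier adds three changes: zero-point energy, thermal enthalpy, and entropy times minus the temperature. The barrier goes from 53.7 kcal/mol in electronic energy to 47.9 kcal/mol in free energy: by -5.8 kcal/mol. By itself the entropy term is -3.2 kcal/mol: on one molecule's way to the saddle point, translation and nearly all rotation stay as they were. 83 reactions counted for the class: a median correction of -5.0 kcal/mol, four in five between -5.7 kcal/mol and -4.2 kcal/mol; here it lies under that range. Among these reactions a correction of -5.0 kcal/mol brought the electronic barrier to the one in free energy, within a margin of 0.8 kcal/mol, in at least four cases in five. Here: 48.7 kcal/mol with the median correction, 47.9 kcal/mol by the calculation: 0.8 kcal/mol apart, inside the margin; the margin is the longer of that range's two sides from the median, so a reaction beyond the end nearer the median can still lie inside it.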